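`C[N+:7](=[CH2:3])[CH2-:6].C1CC1[C:9]#[CH:2]`

One position varies in this series: the group on C9 of a terminal alkyne. Seven groups are tried there: cyclopropyl, 2-thienyl, 2-pyridyl, methoxy, 3-pyridyl, 4-fluorophenyl and hydroxymethyl. The other reactant is the same in all seven, `C[N+:7](=[CH2:3])[CH2-:6]`: N7 carries a formal positive charge and a methyl group, C3 is a methylene end double-bonded to N7, and C6 is a methylene end with a formal negative charge, singly bonded to N7. With the cyclopropyl group on C9, the alkyne is `C1CC1[C:9]#[CH:2]`, and the whole reaction is drawn as `C[N+:7](=[CH2:3])[CH2-:6].C1CC1[C:9]#[CH:2]>>C[N:7]1[CH2:3][CH:2]=[C:9](C2CC2)[CH2:6]1`.

The same atoms react in each member. C3 bonds to C2, the alkyne carbon that bears hydrogen, and C6 bonds to C9, the alkyne carbon that bears the group. Two bonds form, C3-C2 and C6-C9, and no bond breaks as drawn. C3-N7 drops to a single bond, and C2-C9, triple in the alkyne, is double in the product. The reacting atoms C3, N7, C6, C9 and C2 form a ring of five atoms at the transition state. The product of the cyclopropyl member, `CN1CC=C(C2CC2)C1`, is a five-membered ring that holds one nitrogen and one carbon-carbon double bond.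

The group that varies is attached directly to C9, and C2 keeps its hydrogen in every member. As drawn, the members fall into three groups by the atom joined to C9. Methoxy, `C#COC`, is the one member with oxygen there. Cyclopropyl and hydroxymethyl, `C#CCO`, place a saturated carbon there: in the hydroxymethyl member that carbon carries a hydroxyl group, and in the cyclopropyl member it belongs to a three-membered ring. The other four place a ring carbon there, in a ring drawn with alternating double bonds. In 2-thienyl, `C#Cc1cccs1`, sulfur is bonded to that ring carbon; in 2-pyridyl, `C#Cc1ccccn1`, nitrogen is bonded to it; in 3-pyridyl, `C#Cc1cccnc1`, one ring carbon lies between it and the nitrogen; in 4-fluorophenyl, `C#Cc1ccc(F)cc1`, fluorine stands on the ring carbon opposite it.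

Three questions are open: how high each barrier is, how the two new bonds stand at the saddle point, and what reaction energy belongs to each member.

Turning to the energies, here the level is ωB97M-V/def2-TZVP//B3LYP-D3(BJ)/def2-SVP in the gas phase, energies are told in electronic energy and a barrier is measured from the separated molecules, save where something else is named. The calculation ranks the members in rising order of the barrier in electronic energy above the separated molecules at ωB97M-V/def2-TZVP//B3LYP-D3(BJ)/def2-SVP in the gas phase: the 2-pyridyl member, -2.4 kcal/mol, and the hydroxymethyl member, -2.4 kcal/mol, about the same; the 3-pyridyl member, -1.1 kcal/mol, and the methoxy member, -0.7 kcal/mol, and the 2-thienyl member, -0.2 kcal/mol, and the 4-fluorophenyl member, -0.2 kcal/mol, about the same; the cyclopropyl member, 1.0 kcal/mol. That order spans a range of 3.4 kcal/mol between the lowest and the highest value of the barrier in electronic energy above the separated molecules at ωB97M-V/def2-TZVP//B3LYP-D3(BJ)/def2-SVP in the gas phase in the series.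

What do the new bonds look like at the saddle point? Bond orders are Wiberg bond orders in the IAO basis, at B3LYP-D3(BJ)/def2-SVP. On that measure, the transition state is early in all seven members. How evenly do the two bonds change? The members line up in rising order of the synchronicity at the transition state: the 2-pyridyl member, 0.72; the 3-pyridyl member, 0.78, and the 2-thienyl member, 0.79, and the 4-fluorophenyl member, 0.81, about the same; the methoxy member, 0.89; the hydroxymethyl member, 0.96, and the cyclopropyl member, 0.97, about the same.

Each group of members can now be read bond by bond. With oxygen on C9, C3-C2 stands at 11% of its change in bond order at the transition state of the methoxy member, and C6-C9 stands at 14% of its change in bond order. Compared directly, at the transition state of the methoxy member, C6-C9 and C3-C2 are about equally far along. For the two members with a saturated carbon on C9, at the transition state of the hydroxymethyl member, C3-C2 and C6-C9 are about equally far along, and C3-C2 and C6-C9 are about equally far along at the transition state of the cyclopropyl member. In the member with nitrogen bonded to the ring carbon, C3-C2 stands at 18% of its change in bond order at the transition state of the 2-pyridyl member, and C6-C9 stands at 10% of its change in bond order. For the other pyridine ring, on average the two forming bonds stand at 14% of their change in bond order at the transition state of the 3-pyridyl member. The two remaining rings stand side by side: on average the two forming bonds stand at 16% of their change in bond order at the transition state of the 2-thienyl member, and on average the two forming bonds stand at 16% of their change in bond order at the transition state of the 4-fluorophenyl member.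

Now the energy of the whole step, from the separate reactants to the finished ring. The calculation assigns the oxygen-bearing alkyne a reaction energy of -97.9 kcal/mol in electronic energy between the separate, relaxed molecules of the two sides at ωB97M-V/def2-TZVP//B3LYP-D3(BJ)/def2-SVP in the gas phase for the methoxy member. The hydroxyl-bearing carbon on C9 comes with a reaction energy of -88.8 kcal/mol in electronic energy between the separate, relaxed molecules of the two sides at ωB97M-V/def2-TZVP//B3LYP-D3(BJ)/def2-SVP in the gas phase for the hydroxymethyl member. The three-membered ring on C9 comes with a reaction energy of -86.5 kcal/mol in electronic energy between the separate, relaxed molecules of the two sides at ωB97M-V/def2-TZVP//B3LYP-D3(BJ)/def2-SVP in the gas phase for the cyclopropyl member. For the sulfur ring the value is a reaction energy of -88.6 kcal/mol in electronic energy between the separate, relaxed molecules of the two sides at ωB97M-V/def2-TZVP//B3LYP-D3(BJ)/def2-SVP in the gas phase for the 2-thienyl member. The two pyridine rings have, in turn, a reaction energy of -90.7 kcal/mol in electronic energy between the separate, relaxed molecules of the two sides at ωB97M-V/def2-TZVP//B3LYP-D3(BJ)/def2-SVP in the gas phase for the 2-pyridyl member, and a reaction energy of -87.7 kcal/mol in electronic energy between the separate, relaxed molecules of the two sides at ωB97M-V/def2-TZVP//B3LYP-D3(BJ)/def2-SVP in the gas phase for the 3-pyridyl member. The fluorine-bearing ring has a reaction energy of -87.3 kcal/mol in electronic energy between the separate, relaxed molecules of the two sides at ωB97M-V/def2-TZVP//B3LYP-D3(BJ)/def2-SVP in the gas phase for the 4-fluorophenyl member.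

Does the reaction energy go along with the barrier here?

Among the seven members, in ten of the twelve pairs that differ in both, the lower barrier in electronic energy above the separated molecules at ωB97M-V/def2-TZVP//B3LYP-D3(BJ)/def2-SVP in the gas phase goes with the lower reaction energy between the separate, relaxed molecules of the two sides, in the other two with the higher; in two further pairs the barrier differs though the reaction energy does not.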